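In `[CH2:2]=[N+:6]=[N-:4]` a methylene carbon, C2, is joined to the central nitrogen N6, which bears the formal positive charge, and the terminal nitrogen N4 bears the negative one. In `C/[CH:8]=[CH:3]/C=O` the alkene carbon C8 carries a methyl group, and its neighbour C3 carries the formyl group. The product `C[C@H:8]1[CH2:2][N:6]=[N:4][C@@H:3]1C=O` is a five-membered ring. C2-C8 forms and N4-C3 forms in the same step, while C8-C3 and C2-N6 drop to single bonds. At the saddle point the reacting atoms form a ring of five atoms, and the formyl group is s-cis to the reacting C8-C3 double bond.

The forecaster reasoned that the formyl group next to the alkene should polarise the double bond and ease the attack of the methylene carbon on the carbon that carries the methyl group. It reasoned that the methyl group would cost something at that carbon, but that the climb should stay easy. For the reaction energy, the forecaster argued that pi bonds would be traded for sigma bonds with nothing broken, so that much energy should be released. It thought that the lost conjugation of the enal would take a little of this back.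

A convention comes before any energy: barriers are counted from the separated molecules; unless something else is named they are given in electronic energy, in the gas phase, at ωB97M-V/def2-TZVP//B3LYP-D3(BJ)/def2-SVP. For this saddle point the calculation finds a barrier in electronic energy above the separated molecules at ωB97M-V/def2-TZVP//B3LYP-D3(BJ)/def2-SVP in the gas phase that comes to 11.5 kcal/mol. On the height of the climb, the blind forecast of 13.0 kcal/mol for the barrier in electronic energy above the separated molecules at ωB97M-V/def2-TZVP//B3LYP-D3(BJ)/def2-SVP in the gas phase lies 1.5 kcal/mol over the calculated value and counts as a hit. The other side of the step lies at a reaction energy in electronic energy between the separate, relaxed molecules of the two sides at ωB97M-V/def2-TZVP//B3LYP-D3(BJ)/def2-SVP in the gas phase that comes to -33.4 kcal/mol. The blind forecast of -37.0 kcal/mol for the reaction energy in electronic energy between the separate, relaxed molecules of the two sides at ωB97M-V/def2-TZVP//B3LYP-D3(BJ)/def2-SVP in the gas phase lies 3.6 kcal/mol under the calculated value.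

The same saddle point can be quoted in other kinds of energy. With the vibrations in their ground states counted in, going from electronic energy to electronic energy with zero-point energy at B3LYP-D3(BJ)/def2-SVP in the gas phase raises the barrier, counted from the separated molecules, by 2.2 kcal/mol. The thermal step comes next: going from electronic energy to enthalpy at B3LYP-D3(BJ)/def2-SVP in the gas phase raises the barrier, counted from the separated molecules, by 1.2 kcal/mol. Then comes the kind of energy that enters a rate expression. The optimised structures yield a barrier in free energy (harmonic, 1 atm) above the separated molecules at ωB97M-V/def2-TZVP//B3LYP-D3(BJ)/def2-SVP in the gas phase that comes to 25.0 kcal/mol. The free energy of activation is the difference in free energy between the saddle point and the starting molecules. With the low modes treated differently, the result is a barrier in free energy (low modes after Grimme, 1 atm) above the separated molecules at ωB97M-V/def2-TZVP//B3LYP-D3(BJ)/def2-SVP in the gas phase that comes to 25.4 kcal/mol. The standard state remains to be chosen, and the harmonic value then becomes a barrier in free energy (harmonic, 1 M) above the separated molecules at ωB97M-V/def2-TZVP//B3LYP-D3(BJ)/def2-SVP in the gas phase that comes to 23.1 kcal/mol.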